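`C=[CH:5][C:1](=[O:3])[CH:9]=[C:8](N)N`

The question is how high the barrier lies when C5 moves from C1 to C8 in `C=[CH:5][C:1](=[O:3])[CH:9]=[C:8](N)N`, and which other quantity changes along with that barrier when the group on C5 is varied.

In this parent structure, C1 bears the carbonyl oxygen O3 and is bonded to C5 on one side and to C9 on the other. C9 is doubly bonded to C8, and C8 bears two amino groups. C5 is the inner carbon of a vinyl group, with a methylene end beyond it, and it carries one hydrogen. The reaction with its labels is `C=[CH:5][C:1](=[O:3])[CH:9]=[C:8](N)N>>C=[CH:5][C:8](N)(N)[CH:9]=[C:1]=[O:3]`. C5 leaves C1 and becomes bonded to C8: C8-C5 forms and C1-C5 breaks, so one bond forms and one breaks. C1-C9 rises to a double bond and C8-C9 drops to a single bond. C1 ends as the central carbon of a ketene, and C8 ends holding two amino groups, C5 and C9. At the transition state four of the labelled atoms, C5, C1, C9 and C8, form a ring of four atoms, and O3 lies outside it.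

All four members share this set of bond changes. They differ in one place, the group on C5. That group sits directly on the atom that moves, and it travels with C5 from C1 to C8. The hydrogen member is `C=[CH:5][C:1](=[O:3])[CH:9]=[C:8](N)N`, the amino member `C=[C:5](N)[C:1](=[O:3])[CH:9]=[C:8](N)N`, the hydroxy member `C=[C:5](O)[C:1](=[O:3])[CH:9]=[C:8](N)N` and the methyl member `C=[C:5](C)[C:1](=[O:3])[CH:9]=[C:8](N)N`. As drawn they fall into three kinds: the amino and hydroxy members bind a nitrogen or an oxygen to C5, the methyl member binds a carbon to it, and the hydrogen member keeps its hydrogen there. The carbonyl and the two amino groups on C8 are the same throughout.

From the structures alone, the forecaster pictured a polar transition state. It reasoned that the electrons of the C8-C9 double bond would slide toward C1 as C1-C5 stretched, and that C8 would take on positive character stabilized by its two amino groups. The forecaster concluded that C5 would travel with appreciable negative character and that the group on C5 would decide how comfortable that would be. The forecaster argued that a hydroxy group should stabilize that negative charge by withdrawing through its bond to C5 and should push back only weakly as a donor. The forecaster judged that an amino group should also help C5, but that its stronger donation should push back against the charge and stabilize the reactant through conjugation with the carbonyl, though that last premise is mistaken: an amino group on C5 donates toward the methylene end and is only cross-conjugated with the carbonyl. Hydrogen should act as the neutral reference, and a methyl group should destabilize negative character at C5 as a weak donor. The forecaster expected that the barriers would rise in the order hydroxy, amino, hydrogen, methyl.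

The level is ωB97M-V/def2-TZVP//B3LYP-D3(BJ)/def2-SVP in the gas phase and the energies are given in electronic energy, unless something else is named; a barrier is counted from the minimum at the reactant end of the path.

Now the barriers. The blind forecast that the barriers would rise in the order the hydroxy member, the amino member, the hydrogen member and the methyl member does not hold: in rising order of the barrier in electronic energy above the minimum at the reactant end of the path at ωB97M-V/def2-TZVP//B3LYP-D3(BJ)/def2-SVP in the gas phase: the hydrogen member, 64.0 kcal/mol; the methyl member, 65.3 kcal/mol, and the amino member, 65.4 kcal/mol, about the same; the hydroxy member, 68.1 kcal/mol. In the calculation the series has a range of 4.1 kcal/mol between the lowest and the highest value of the barrier in electronic energy above the minimum at the reactant end of the path at ωB97M-V/def2-TZVP//B3LYP-D3(BJ)/def2-SVP in the gas phase in the series.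

The next quantity to set beside the barriers is the reaction energy. In rising order of the reaction energy in electronic energy between the minima at the two ends of the path at ωB97M-V/def2-TZVP//B3LYP-D3(BJ)/def2-SVP in the gas phase: the amino member, 18.5 kcal/mol; the hydrogen member, 20.3 kcal/mol; the methyl member, 22.2 kcal/mol; the hydroxy member, 25.6 kcal/mol.

Does the reaction energy go along with the barrier here?

Among the four members, in four of the five pairs that differ in both, the lower barrier in electronic energy above the minimum at the reactant end of the path at ωB97M-V/def2-TZVP//B3LYP-D3(BJ)/def2-SVP in the gas phase goes with the lower reaction energy between the minima at the two ends of the path, in the other one with the higher.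

Now the two bonds that break and form at the transition state. For the breaking bond, in rising order of the length of C1-C5 at the transition state: the hydrogen member, 1.94 Å; the hydroxy member, 2.01 Å, and the methyl member, 2.01 Å, about the same; the amino member, 2.05 Å. For the forming bond, in rising order of the length of the bond named at the transition state: the hydrogen member, C8-C5, 2.02 Å, and the hydroxy member, C5-C8, 2.02 Å, about the same; the amino member, C8-C5, 2.06 Å, and the methyl member, C8-C5, 2.08 Å, about the same.

By bond order is meant the Wiberg bond order in the IAO basis, at B3LYP-D3(BJ)/def2-SVP. How far have the two bonds come on that measure? On average the two forming and breaking bonds stand at 51% of their change in bond order at the transition state of the hydrogen member, and on average the two forming and breaking bonds stand at 52% of their change in bond order at the transition state of the methyl member. On average the two forming and breaking bonds stand at 53% of their change in bond order at the transition state of the amino member, and on average the two forming and breaking bonds stand at 53% of their change in bond order at the transition state of the hydroxy member. The transition state is central in all four members.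

How evenly do the two bonds change? The calculation assigns a synchronicity of 0.89 at the transition state of the hydrogen member and a synchronicity of 0.84 at the transition state of the methyl member. The remaining two members have a synchronicity of 0.85 at the transition state of the hydroxy member and a synchronicity of 0.81 at the transition state of the amino member.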